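Notes to self on a pair of acyl shifts. Read the drawings before anything else. The amino member is `C=[C:9]([C:3](N)=O)/[C:8](O)=[CH:6]\C>>C=[C:9]=[C:8](O)[C@@H:6](C)[C:3](N)=O`, the hydrogen member `C=[C:9]([CH:3]=O)/[C:8](O)=[CH:6]\C>>C=[C:9]=[C:8](O)[C@@H:6](C)[CH:3]=O`. In both reactants C3 is a carbonyl carbon attached to C9, and C9 also bears a terminal methylene group. C8 sits next to C9 and bears a hydroxyl group. C6 is the other neighbour of C8 and bears a methyl group. Between reactant and product C3-C6 forms and C3-C9 breaks. In the drawings C8-C9 rises to a double bond, which gives the allene unit of the product, and C8-C6 drops to a single bond. The reacting atoms C3, C9, C8 and C6 make a ring of four atoms at the saddle point.

The one change is the group on C3: an amino group in one reactant, a hydrogen in the other. It stands directly on the atom that gives up one bond and takes on another.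

What would one expect from the structures alone? The forecaster pictured C3 at the saddle point as weakly bound to both carbon neighbours and short of electrons. It reasoned that the nitrogen lone pair would share that deficiency over nitrogen and oxygen, while a formyl carbon would have nothing to help it. The forecaster argued that the aldehyde reactant should also draw extra stabilisation from conjugation with the neighbouring double bond. The amino member was therefore expected to have the lower barrier, by a margin that the forecaster thought would be limited since the nitrogen donation should be partly spent in the reactant.

A note on conventions: unless something else is named, an energy here is an electronic energy at B3LYP-D3/TZVP in the gas phase, and a barrier is counted from the reactant as the data set optimised it on its own. The energies are the RGD1 data set's own, at B3LYP-D3/TZVP; the set assigned each saddle point to its reaction with a trained classifier and reports no path followed from any of them at a DFT level; bond orders and charges are ours, at B3LYP-D3(BJ)/def2-SVP on the data set's geometries.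

On which member comes out below the other: the blind forecast that the amino member would have the lower barrier does not hold: the barrier in electronic energy at B3LYP-D3/TZVP in the gas phase (above the reactant as the data set optimised it on its own) for the hydrogen member, 62.7 kcal/mol, is lower than that for the amino member, 80.3 kcal/mol. The calculation gives the difference directly: the barrier in electronic energy at B3LYP-D3/TZVP in the gas phase (above the reactant as the data set optimised it on its own) of the amino member lies 17.6 kcal/mol above that of the hydrogen member. On the size of the gap: the blind forecast of 3.0 kcal/mol for the gap by which the amino member would lie below the other, both barriers taken in electronic energy at B3LYP-D3/TZVP in the gas phase (above the reactant as the data set optimised it on its own), came out 20.6 kcal/mol too large.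

Now the two saddle points, bond by bond. The group stands on C3, and the new bond to C3 is the one I ask about to begin with. For the calculated lengths, C3-C6 at the transition state of the amino member, 1.70 Å, is shorter than that bond at the transition state of the hydrogen member, 1.79 Å. For the bond that C3 gives up, C9-C3 at the transition state of the hydrogen member, 1.77 Å, is longer than C3-C9 at the transition state of the amino member, 1.68 Å. Within each saddle point, C3-C6 at the transition state of the amino member, 1.70 Å, and C3-C9, 1.68 Å, are about the same, and C3-C6 at the transition state of the hydrogen member, 1.79 Å, and C9-C3, 1.77 Å, are about the same.

For the shares of change, bond orders are Wiberg bond orders in the IAO basis, at B3LYP-D3(BJ)/def2-SVP on the data set's geometries. For the new bond the calculation gives this comparison: the share of its change in bond order that C3-C6 has made at the transition state of the hydrogen member, 67%, is smaller than that at the transition state of the amino member, 78%. For the breaking bond, the share of its change in bond order that C3-C9 has made at the transition state of the amino member, 26%, is smaller than the share of its change in bond order that C9-C3 has made at the transition state of the hydrogen member, 40%. Inside each member, at the transition state of the amino member, C3-C9 is less advanced than C3-C6, and C3-C6 is further along than C9-C3 at the transition state of the hydrogen member. As for position, the transition state is central in both members. For the product side the calculation says that the reaction energy in electronic energy at B3LYP-D3/TZVP in the gas phase (between the molecules of the two sides, each as the data set optimised it on its own) for the amino member, 12.5 kcal/mol, is lower than that for the hydrogen member, 13.6 kcal/mol.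

Which C3-C6 distance at the transition state goes with the lower barrier?

In this pair the lower barrier in electronic energy at B3LYP-D3/TZVP in the gas phase goes with the longer C3-C6 distance at the transition state.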